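What sits on the atoms that react? Four reactants share one skeleton: `O=C1CC(F)=C[C@@H](c2ccccc2)O1`, `O=C1CC(Br)=C[C@@H](c2ccccc2)O1`, `O=C1CC(Cl)=C[C@H](c2ccccc2)O1` and `CC1=C[C@H](c2ccccc2)OC(=O)C1`. Each is drawn as a six-membered ring holding one oxygen atom. In the labelled fluoro member, `O=[C:3]1[CH2:6][C:1](F)=[CH:2][C@@H:9](c2ccccc2)[O:8]1`, C3 carries the carbonyl oxygen and is bonded to O8 and C6, C9 carries a phenyl group and a hydrogen, and C1 carries the group that varies.

The reaction has one form in all four members, here for fluoro: `O=[C:3]1[CH2:6][C:1](F)=[CH:2][C@@H:9](c2ccccc2)[O:8]1>>O=[C:3]=[O:8].F[C:1](=[CH2:6])/[CH:2]=[CH:9]/c1ccccc1`. C6-C3 breaks and C9-O8 breaks, carbon dioxide leaves the ring, and the remaining carbon chain is a diene. In that chain, C6-C1 rises to a double bond, C2-C9 rises to a double bond and C1-C2 drops to a single bond. O8-C3 rises to a double bond in the carbon dioxide.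

What differs, then, and where? Only the group on C1 changes. C1 is bonded to C6, one end of the breaking C6-C3, and it stands two bonds from C9, one end of the breaking C9-O8. The phenyl group on C9 is common to all four. As drawn, the members fall into two groups: fluoro, bromo and chloro each put a halogen atom on C1, and methyl puts a carbon atom there.

The drawings stop at that point. They give bonds and groups, and a height has to come from a calculation. So what has to be known? How high is the climb in each member? Is a halogen on C1 one case, or three? And does anything else differ from member to member?

A barrier needs its terms stated: energies are given in electronic energy at ωB97M-V/def2-TZVP//B3LYP-D3(BJ)/def2-SVP in the gas phase, unless something else is named, and a barrier is counted from the reactant at its lowest located minimum.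

Start inside the halogen group, with two of its members: the barrier in electronic energy above the reactant at its lowest located minimum at ωB97M-V/def2-TZVP//B3LYP-D3(BJ)/def2-SVP in the gas phase for the fluoro member, 34.4 kcal/mol, is lower than that for the bromo member, 37.6 kcal/mol. Next comes a halogen member beside the one with carbon on C1: the barrier in electronic energy above the reactant at its lowest located minimum at ωB97M-V/def2-TZVP//B3LYP-D3(BJ)/def2-SVP in the gas phase for the chloro member, 37.0 kcal/mol, and that for the methyl member, 36.5 kcal/mol, are about the same. How wide is the whole spread? The four members span a range of 3.2 kcal/mol between the lowest and the highest value of the barrier in electronic energy above the reactant at its lowest located minimum at ωB97M-V/def2-TZVP//B3LYP-D3(BJ)/def2-SVP in the gas phase in the series. Is a spread tied to one density functional, or does a second one give a spread as well? The geometry calculations give a range of 2.4 kcal/mol between the lowest and the highest value of the barrier in electronic energy above the reactant at its lowest located minimum at B3LYP-D3(BJ)/def2-SVP in the gas phase in the series.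

What does the whole reaction cost or release in each member? In rising order of the reaction energy in electronic energy between the separate, relaxed molecules of the two sides at ωB97M-V/def2-TZVP//B3LYP-D3(BJ)/def2-SVP in the gas phase: the fluoro member, -2.7 kcal/mol; the chloro member, -1.4 kcal/mol, and the bromo member, -1.3 kcal/mol, about the same; the methyl member, 0.1 kcal/mol.

That leaves the transition state itself, and any statement about it needs a measure: by bond order is meant the Wiberg bond order in the IAO basis, at B3LYP-D3(BJ)/def2-SVP. Where on the path does the saddle point lie? The transition state is central in all four members.

What do the two breaking bonds look like there? The halogen members have C6-C3 at 1.70 Å and C9-O8 at 2.23 Å at the transition state of the fluoro member, C6-C3 at 1.71 Å and C9-O8 at 2.24 Å at the transition state of the bromo member and C6-C3 at 1.71 Å and C9-O8 at 2.24 Å at the transition state of the chloro member. The one member with carbon on C1 has C6-C3 at 1.70 Å and C9-O8 at 2.27 Å at the transition state of the methyl member.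

A distance is one thing, and the way travelled in bond order is another. How far has each bond come? C6-C3 has covered 27% of the way to its product bond order at the transition state of the fluoro member, and C9-O8 has covered 73% of the way to its product bond order. Does the same hold with carbon on the ring position? C6-C3 has covered 28% of the way to its product bond order at the transition state of the methyl member, and C9-O8 has covered 75% of the way to its product bond order.

Which of the two breaking bonds has moved on in each member? At the transition state of the fluoro member, C6-C3 is less advanced than C9-O8, and C9-O8 is further along than C6-C3 at the transition state of the methyl member. The two remaining halogen members still need checking: at the transition state of the chloro member, C6-C3 is less advanced than C9-O8, and at the transition state of the bromo member, C9-O8 is further along than C6-C3.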